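Let us begin with what the forecaster could see: the drawing `C[C@@:8]1([C:2](=O)c2ccccc2)[CH:9]=[CH:6][CH:4]=[CH:1]1>>C[C:8]1=[CH:1][CH:4]=[CH:6][C@H:9]1[C:2](=O)c1ccccc1`, the bonds that change, the level and the medium. What it could not see was any number from the calculation, and for now you and I will stand where it stood.

As drawn, from left to right, this step is a [1,5]-sigmatropic shift of an acyl group around a cyclopentadiene ring.

Read the drawing with me. What sits on the ring? The ring has five carbons, and one of them carries both a methyl group and a benzoyl group. That carbon is C8, and the carbonyl carbon of the benzoyl group is C2. C9 and C1 are the neighbours of C8, and C6 and C4 complete the ring. On the reactant side, the ring double bonds are C9-C6 and C4-C1. On the product side, C2 sits on C9, which still carries a hydrogen, and the methyl group stays on C8. The bond C2-C8 breaks and C2-C9 forms. C8-C1 rises to a double bond and C6-C4 rises to a double bond. C9-C6 drops to a single bond and C4-C1 drops to a single bond.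

What would you make of this with no computer at hand? The forecaster reasoned that acyl groups should be among the best migrating groups in shifts of this kind. The forecaster argued that the carbonyl carbon could accept electron density from the diene into its empty carbon-oxygen antibonding orbital during the bridging. The forecaster reasoned that the phenyl ring should add further delocalisation onto the bridging carbon. The forecaster concluded that the barrier would lie below that of a methyl shift.

And the shape at the top of the climb? The forecaster pictured C2 bridging C8 and C9 at roughly equal distances from both. The forecaster reasoned that the product should be somewhat more stable, so the breaking bond C2-C8 should be slightly shorter than the forming bond C2-C9. The forecaster inferred from this near-symmetry that the transition state would be central.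

Now to the calculation. The path runs in one stage, and its saddle point has a single imaginary frequency of 500i cm-1. How is that motion shared between the two bonds to C2? C2-C9 makes up 52% of the stretching of the two forming and breaking bonds in the imaginary mode, and C2-C8 makes up 48% of the stretching of the two forming and breaking bonds in the imaginary mode.

Take the breaking bond next. You start from the reactant with C2-C8 at 1.56 Å at the reactant end of the path, and the saddle point has C2-C8 at 1.91 Å at the transition state. The forecast of 2.15 Å for C2-C8 came out 0.24 Å too long.

Read the new bond from its other end: the product has C2-C9 at 1.54 Å at the product end of the path, and the saddle point has C2-C9 at 1.91 Å at the transition state. The forecast of 2.25 Å for C2-C9 came out 0.34 Å too long. Side by side, C2-C9 at the transition state, 1.91 Å, and C2-C8, 1.91 Å, are about the same.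

What about the electrons? A word on terms comes here: by bond order is meant the Wiberg bond order in the IAO basis, by charge the IAO charge, at B3LYP-D3(BJ)/def2-SVP. The optimised saddle point has C2-C9 with a bond order of 0.43 at the transition state and C2-C8 with a bond order of 0.43. Around the ring, the two bonds that the drawing makes double have C8-C1 with a bond order of 1.29 and C6-C4 with a bond order of 1.42. The two that the drawing makes single have C9-C6 with a bond order of 1.34 and C4-C1 with a bond order of 1.45.

How far have the two bonds to C2 come? C2-C9 has made 45% of its change in bond order, and C2-C8 has made 54% of its change in bond order. The two forming and breaking bonds have made 49% of their change in bond order on average. The blind forecast that the transition state would be central holds: the transition state is central.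

Now the energies, and you need their terms as well: energies are given in electronic energy at M06-2X/def2-TZVP//B3LYP-D3(BJ)/def2-SVP in the gas phase, unless something else is named, and a barrier is counted from the reactant at its lowest located minimum. What does the step as a whole come to? The calculation has a reaction energy in electronic energy between the separate, relaxed molecules of the two sides at M06-2X/def2-TZVP//B3LYP-D3(BJ)/def2-SVP in the gas phase that comes to -4.2 kcal/mol.

Does a surrounding continuum shift the height of the climb? Going from the gas phase to the SMD (solvation model based on density) continuum model of acetonitrile at B3LYP-D3(BJ)/def2-SVP, in electronic energy, moves the barrier, counted from the reactant at its lowest located minimum, by 0.7 kcal/mol, which counts as about the same. For the other medium, going from the gas phase to the SMD (solvation model based on density) continuum model of toluene at B3LYP-D3(BJ)/def2-SVP, in electronic energy, moves the barrier, counted from the reactant at its lowest located minimum, by 0.3 kcal/mol, which counts as about the same.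

And how high is the climb itself? The barrier in electronic energy above the reactant at its lowest located minimum in the gas phase, always with the saddle point and the minima on both sides as optimised at B3LYP-D3(BJ)/def2-SVP, comes to 20.6 kcal/mol at B3LYP-D3(BJ)/def2-SVP, 20.1 kcal/mol at B3LYP-D3(BJ)/def2-TZVP, 21.1 kcal/mol at M06-2X/6-311+G(d,p), 22.1 kcal/mol at M06-2X/6-31G(d) and 21.1 kcal/mol at M06-2X/def2-TZVP. The blind forecast of 23.0 kcal/mol for the barrier in electronic energy above the reactant at its lowest located minimum at M06-2X/def2-TZVP//B3LYP-D3(BJ)/def2-SVP in the gas phase came out 1.9 kcal/mol too high, which counts as a hit.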